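Begin with the groups you can read off the drawing: `C[C:6](=[O:3])[C:4](c1ncco1)=[C:1]=[O:8].[CH2:5]=[O:10]>>C[C:6]1=[C:4](c2ncco2)[C:1](=[O:8])[O:10][CH2:5][O:3]1`. C4 carries an oxazole ring and stands between C1 and C6. C1 is the central ketene carbon and holds O8. C6 carries a methyl group and the ketone oxygen O3. In the partner, C5 is a methylene end doubly bonded to O10.

Which bonds must form? Two bonds form, O3-C5 and C1-O10. The drawn product holds a six-membered ring with two ring oxygens. In the drawing C6-C4 rises to a double bond. O3-C6 drops to a single bond, C4-C1 drops to a single bond, and C5-O10 drops to a single bond. The step drawn here, read from left to right, is a [4+2] cycloaddition of an alpha-oxoketene with a carbonyl compound to a 1,3-dioxin-4-one.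

What would you predict from the structures alone? The forecaster reasoned that the oxazole ring and the acetyl group should drain electron density from C1 and make it an excellent acceptor. It reasoned that O10 would be the natural nucleophile of the pair. The forecaster expected negative charge to build on O8 and positive charge on C5, and it reasoned that this charge would turn O3 toward C5. C1-O10 should then form ahead of O3-C5, and the path should run in two stages under a single barrier. The forecaster judged that a small partner attacking a cumulated carbon should reach its transition state early, and it guessed a figure for the barrier on the same grounds.

You have the forecast in front of you, so turn to the calculation. Energies are given in electronic energy at B3LYP-D3(BJ)/def2-SVP in the gas phase, unless something else is named, and a barrier is counted from the complex of the two partners. By bond order is meant the Wiberg bond order in the IAO basis.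

Keep your eye on O3-C5 and C1-O10. 3% into the stretch of the path in which the bonds change, the electronic energy at B3LYP-D3(BJ)/def2-SVP in the gas phase stands at 5.3 kcal/mol above the complex of the two partners; O3-C5 is 2.36 Å long (bond order 0.08), C1-O10 is 2.44 Å long (0.06).

Where does the transition state lie? The transition state comes at 31% of the stretch of the path in which the bonds change. The blind forecast that the transition state would be early holds: the two forming bonds have made 19% of their change in bond order at the transition state, on average: by that measure (under 40% early, over 60% late) it is early; where it lies on the way, in per cent of the stretch, is another measure.

How high is the climb? The calculation gives a barrier of 10.5 kcal/mol in electronic energy above the complex of the two partners at ωB97M-V/def2-TZVP//B3LYP-D3(BJ)/def2-SVP in the gas phase. Beside it stands a barrier of 7.3 kcal/mol in electronic energy above the complex of the two partners at B3LYP-D3(BJ)/def2-SVP in the gas phase. The blind forecast of 11.0 kcal/mol for the barrier in electronic energy above the complex of the two partners at B3LYP-D3(BJ)/def2-SVP in the gas phase was 3.7 kcal/mol too high.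

Do O3-C5 and C1-O10 change together or one after the other? C1-O10 and O3-C5 are about equally far along at the transition state. Along the path, O3-C5 is half changed at 57% of the stretch of the path in which the bonds change. For the other new bond, C1-O10 is half changed at 56% of that stretch. The blind forecast that C1-O10 would change before O3-C5 along the path stays open: the calculation does not settle it. For the shape of the path, the forecast that the path would run in two stages does not hold: the path runs in one stage.

Now follow O3-C5 and C1-O10 onward. 50% into the stretch of the path in which the bonds change, the electronic energy at B3LYP-D3(BJ)/def2-SVP in the gas phase stands at 4.6 kcal/mol above the complex of the two partners; O3-C5 is 1.95 Å long (bond order 0.38), C1-O10 is 1.86 Å long (0.41). The point at 50% of that stretch is not the path's end: its energy stands 34.9 kcal/mol above the minimum at the product end of the path. The calculation finds a -30.3 kcal/mol reaction energy in electronic energy between the minima at the two ends of the path at B3LYP-D3(BJ)/def2-SVP in the gas phase.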